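`C/[CH:3]=[N+:4](/C)[O-:6].FC(F)(F)OC[C:1]#[CH:8]>>C[C@H:3]1[N:4](C)[O:6][C:1](COC(F)(F)F)=[CH:8]1`

`C/[CH:3]=[N+:4](/C)[O-:6].COCC[C:1]#[CH:8]>>COCC[C:1]1=[CH:8][C@H:3](C)[N:4](C)[O:6]1`

As drawn, from left to right, either reaction is a 1,3-dipolar cycloaddition of a nitrone to an alkyne.

The nitrone is the same in the trifluoromethoxy member and the methoxymethyl member. Its C3 carries a methyl group and a hydrogen and is double-bonded to N4; N4 carries a second methyl group and a formal positive charge, and O6, attached to N4, carries a formal negative charge. The partner in each member is a terminal alkyne, with C8 as the end carbon, which bears a hydrogen, and C1 as the internal carbon. In both reactions two bonds form, C3-C8 and O6-C1, and no bond is drawn as breaking. C3-N4 drops to a single bond, and C8-C1 drops from a triple to a double bond. C1 carries a methylene group in both members, and the one change lies on that methylene: it bears a trifluoromethoxy group in the trifluoromethoxy member and a methoxymethyl group in the methoxymethyl member. The changed group therefore sits one atom away from C1, on an atom that forms no new bond itself. Each product is an uncharged five-membered ring of C3, N4, O6, C1 and C8, with the side chain on C1 and methyl groups on C3 and N4.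

At 1.0 kcal/mol or less a gap counts as too close to call; a barrier means, for both members, the height above the separated molecules; the energies in both media rest on the geometries optimised in the gas phase; the kind of energy and the level stay the same throughout: electronic energy, at B3LYP-D3(BJ)/def2-SVP. The trifluoromethoxy member's barrier stands at 5.2 kcal/mol and the methoxymethyl member's at 7.0 kcal/mol in the gas phase; between the two lies a gap of 1.8 kcal/mol, the trifluoromethoxy member being the lower. The trifluoromethoxy member comes to a barrier of 7.7 kcal/mol in a conductor-like polarizable continuum model of toluene, the methoxymethyl member to one of 9.6 kcal/mol; between the two lies a gap of 1.9 kcal/mol, the trifluoromethoxy member being the lower. With the change of medium the trifluoromethoxy member's barrier moves by +2.5 kcal/mol and the methoxymethyl member's by +2.6 kcal/mol; the methoxymethyl member's barrier less the trifluoromethoxy member's makes a gap of +1.8 kcal/mol before the change and of +1.9 kcal/mol after, a move of 0.1 kcal/mol. With 266 pairs of 274 reactions of this class counted, barriers move by 2.2 kcal/mol in the median, gaps by 0.2 kcal/mol, each taken without its sign; in eight of ten pairs the gap moves by 0.4 kcal/mol at most; counted over the 183 pairs whose gap is called in the gas phase: the same order in the conductor-like model of toluene in 173, the other order in none, too close to call in 10; the count holds this pair too. As for a further pair of this class, what the gap is in the gas phase serves as the estimate in the conductor-like model of toluene, and 0.4 kcal/mol is what eight of ten keep within; a barrier by itself moves by 2.2 kcal/mol in the median, at least twice as far as a gap (0.2 kcal/mol); what is counted is how the change of medium carries through a pair, not the error of the continuum model. The gap of this pair moves by 0.1 kcal/mol, which lies within the 0.4 kcal/mol of eight in ten; and the order stands: the lower barrier is the trifluoromethoxy member's in the gas phase and in the conductor-like model of toluene.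

How often such an estimate holds was counted on some computed cases of the class; for further cases it may hold less often.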